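Both sides of this step carry the same skeleton, which starts as a phenyl ketone chain ending in a carbon that holds a methylthio group and a second phenyl ring, plus a manganese centre wearing its whole ligand set. Here is the step: `CS[C@@H](C[C:5](c1ccccc1)=[O:3])c1ccccc1.[MnH:1]<-1<-2(<-[NH:4](CC[P:2]1(C)C)CC[P:8]2(C)C)(<-[C-]#[O+])<-[C-]#[O+]>>CS[C@@H](C[C@H:5](c1ccccc1)[O-:3])c1ccccc1.[Mn+:1]<-1<-2(<-[P:2](C)(C)CC[NH:4]1CC[P:8]2(C)C)(<-[C-]#[O+])<-[C-]#[O+]`.

What happens here is the shift of a hydride from a pincer complex of manganese to a carbonyl group, as far as the ion pair. Reading the substrate first, C5 carries O3, a phenyl ring and the chain. OrbMol v2 (a neural network potential) supplied both geometries and energies. In the drawing an arrow marks a bond for which the ligand gives both electrons. The ligands of Mn1 at the start include two carbon monoxide ligands and an amine pincer with two dimethylphosphino arms. H1 sits on the metal, and H4 sits on N4, the amine nitrogen of the pincer. As the drawing has it, C5-H1 forms, and Mn1-H1 breaks. O3 and H4 are worth watching as well.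

The drawing leaves some things open. How do the partners sit before anything moves? How far along is the hydrogen at the top of the barrier, and does the amine hydrogen take part? What becomes of H1 and O3 in the final form?

Take the starting form first. At the start the two molecules make up a single complex.

Now the top of the barrier. C5-H1 is 1.64 Å at the top of the barrier, and Mn1-H1 is 1.71 Å at the top of the barrier. The angle Mn1-H1-C5 is 153° at the top of the barrier. On the oxygen side, O3···H4 measures 1.76 Å at the top of the barrier, and at the top of the barrier N4-H4 is 1.03 Å. At the top of the barrier O3-C5 reads 1.25 Å. Around the metal, Mn1-N4 stands at 2.14 Å at the top of the barrier, and Mn1-P8 measures 2.26 Å at the top of the barrier. At the top of the barrier Mn1-P2 reads 2.26 Å.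

On to the final form. The step ends at an ion pair, in which O3 is held by H4 on N4, and at the end H1 still bridges to Mn1, though no bond is drawn. Bond lengths at the start and the end are left out, as too few were checked.

Last, the energies. OrbMol v2 approximates ωB97M-V/def2-TZVPD; a small network taught at this level on similar steps corrected its electronic energies. The complex was treated as a singlet throughout. Barriers count from the first minimum, in gas-phase electronic energy. The step has to clear a 7.4 kcal/mol barrier. The start is one located arrangement of the partners, in one conformer, which need not be the lowest. The second minimum sits 3.0 kcal/mol above the first. Zero-point energy is not part of the electronic energies, and a hydrogen moves in this step. This is one step of the cycle, from a complex taken as formed.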